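`CS(=O)(=O)[N:7]=[N+:3]=[N-:6].C/[CH:1]=[CH:9]/CC#N`

Let us start with what hangs on the atoms that react. In the azide, the end nitrogen N7 carries the methylsulfonyl group, N3 stands in the middle and N6 is the free end. In the alkene, C1 carries a methyl group, C9 carries a cyanomethyl group, and the double bond joins the two. We write the whole change out: `CS(=O)(=O)[N:7]=[N+:3]=[N-:6].C/[CH:1]=[CH:9]/CC#N>>CS(=O)(=O)[N:7]1[N:3]=[N:6][C@@H:1](C)[C@@H:9]1CC#N`. As drawn, from left to right, this step is a 1,3-dipolar cycloaddition of an azide to an alkene.

Reading across the arrow, two bonds form, N7-C9 and N6-C1. C1-C9 drops to a single bond. N7-N3 drops to a single bond as well. The product is a ring of five atoms, with the sulfonyl group on N7, the methyl group on C1 and the cyanomethyl group on C9.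

How high is the climb to the saddle point? From which starting point do we count it? And what happens to the number when the same structures meet another level?

To keep our bookkeeping straight, energies are given in electronic energy at ωB97M-V/def2-TZVP//B3LYP-D3(BJ)/def2-SVP in the gas phase and a barrier is counted from the separated molecules, unless something else is named. For our azide and alkene, the calculation gives a barrier of 20.3 kcal/mol above the separated molecules, in electronic energy at ωB97M-V/def2-TZVP//B3LYP-D3(BJ)/def2-SVP in the gas phase.

Two partners can also settle into a complex, and that minimum stands at the reactant end of the path. Taken from that minimum, the same saddle point has a barrier of 25.8 kcal/mol above the complex of the two partners, in electronic energy at ωB97M-V/def2-TZVP//B3LYP-D3(BJ)/def2-SVP in the gas phase. How far apart do the two zeros lie at the level of the geometries? Counted from the complex of the two partners the barrier in electronic energy at B3LYP-D3(BJ)/def2-SVP in the gas phase is 9.6 kcal/mol higher than counted from the separated molecules. Keep basis-set superposition in mind: with a double-zeta basis, partners that sit close use each other's basis functions, so the complex and the saddle point both come out a few kcal/mol too low relative to the separated molecules.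

Now we leave the structures alone and change only the level. Level after level on the same structures (the saddle point and the minima on both sides, from B3LYP-D3(BJ)/def2-SVP), the barrier in electronic energy above the separated molecules in the gas phase reads 12.2 kcal/mol at B3LYP-D3(BJ)/def2-SVP, 20.1 kcal/mol at B3LYP/6-31G(d), 11.5 kcal/mol at B3LYP-D3(BJ)/6-31G(d) and 20.3 kcal/mol at ωB97M-V/def2-TZVP. We take the level of the geometries as our reference for two comparisons. For the first, from B3LYP-D3(BJ)/def2-SVP to B3LYP/6-31G(d)//B3LYP-D3(BJ)/def2-SVP the barrier, counted from the separated molecules, rises by 7.9 kcal/mol; both barriers are in electronic energy in the gas phase. For the second, from B3LYP-D3(BJ)/def2-SVP to B3LYP-D3(BJ)/6-31G(d)//B3LYP-D3(BJ)/def2-SVP the barrier, counted from the separated molecules, moves by 0.7 kcal/mol: the two values count as about the same; both barriers are in electronic energy in the gas phase.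

Where does the step lead, once the ring has closed? The geometry level returns a reaction energy that comes to -20.2 kcal/mol between the minima at the two ends of the path, in electronic energy at B3LYP-D3(BJ)/def2-SVP in the gas phase. The step has a reaction energy that comes to -25.6 kcal/mol between the minima at the two ends of the path, in electronic energy at ωB97M-V/def2-TZVP//B3LYP-D3(BJ)/def2-SVP in the gas phase.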